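`CC/[CH:1]=[CH:2]/[CH:7]=[CH2:9].C/[CH:4]=[CH:6]/C#N`

Six atoms make up the ring in which the bonds change, at every transition state here: C1, C2, C7 and C9 of the diene, C4 and C6 of the nitrile. The diene is `CC/[CH:1]=[CH:2]/[CH:7]=[CH2:9]`, with the ethyl group on C1 and a methylene end at C9. The nitrile is `C/[CH:4]=[CH:6]/C#N`, with the methyl group on C4 and the cyano group on C6. Two bonds form, whichever way the two molecules meet. C7-C2 rises to a double bond. C9-C7 and C2-C1 drop to single bonds, and C4-C6 drops to a single bond as well.

The fork lies in which carbon meets which. On the ortho paths, C9-C4 and C1-C6 form, as in `CC/[CH:1]=[CH:2]/[CH:7]=[CH2:9].C/[CH:4]=[CH:6]/C#N>>CC[C@H:1]1[CH:2]=[CH:7][CH2:9][C@@H:4](C)[C@@H:6]1C#N`. The carbon with the cyano group ends up bonded to the carbon with the ethyl group. On the meta paths, C9-C6 and C1-C4 form, as in `CC/[CH:1]=[CH:2]/[CH:7]=[CH2:9].C/[CH:4]=[CH:6]/C#N>>CC[C@@H:1]1[CH:2]=[CH:7][CH2:9][C@H:6](C#N)[C@H:4]1C`. Here the carbon with the methyl group is the one bonded to the carbon with the ethyl group. Each pairing goes by two names, exo and endo, and that makes four paths from the same two molecules.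

Open questions for these notes: which of the four has the lowest barrier, and by how much? How long are the new bonds at each transition state?

A convention before going through the paths: by bond order is meant the Wiberg bond order in the IAO basis, at B3LYP-D3(BJ)/def2-SVP. How far has each new bond come on each path?

Starting with the ortho pairing, the two new bonds stand at 2.10 Å for C9-C4 and 2.43 Å for C1-C6 at the transition state of the exo ortho path. C9-C4 has covered 44% of the way to its product bond order, and C1-C6 has covered 28% of the way to its product bond order.

Over to the meta pairing, where the new bonds measure 2.26 Å for C9-C6 and 2.22 Å for C1-C4 at the transition state of the endo meta path. C9-C6 has covered 34% of the way to its product bond order, and C1-C4 has covered 38% of the way to its product bond order.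

Staying with the meta pairing, the other name brings 2.34 Å for C9-C6 and 2.16 Å for C1-C4 at the transition state of the exo meta path. C9-C6 has covered 33% of the way to its product bond order, and C1-C4 has covered 41% of the way to its product bond order.

Back to the ortho pairing for the remaining path, with 2.14 Å for C9-C4 and 2.39 Å for C1-C6 at the transition state of the endo ortho path. C9-C4 has covered 42% of the way to its product bond order, and C1-C6 has covered 29% of the way to its product bond order.

Where do these saddle points stand between the two molecules and the product? The transition state is early in all four paths.

Now the energies. Energies are given in electronic energy at ωB97M-V/def2-TZVP//B3LYP-D3(BJ)/def2-SVP in the gas phase, unless something else is named, and a barrier is counted from the separated molecules. How high is each barrier in the calculation? In rising order of the barrier in electronic energy above the separated molecules at ωB97M-V/def2-TZVP//B3LYP-D3(BJ)/def2-SVP in the gas phase: the exo ortho path, 19.3 kcal/mol; the exo meta path, 20.4 kcal/mol, and the endo ortho path, 20.6 kcal/mol, about the same; the endo meta path, 21.8 kcal/mol.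

Setting the two exo paths side by side, the exo ortho path is favoured over the exo meta path, of the paths computed. The barrier in electronic energy above the separated molecules at ωB97M-V/def2-TZVP//B3LYP-D3(BJ)/def2-SVP in the gas phase of the exo meta path lies 1.1 kcal/mol above that of the exo ortho path. Within the ortho pairing, the barrier in electronic energy above the separated molecules at ωB97M-V/def2-TZVP//B3LYP-D3(BJ)/def2-SVP in the gas phase of the endo ortho path lies 1.3 kcal/mol above that of the exo ortho path. The series as a whole spans a range of 2.5 kcal/mol between the lowest and the highest value of the barrier in electronic energy above the separated molecules at ωB97M-V/def2-TZVP//B3LYP-D3(BJ)/def2-SVP in the gas phase in the series.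

Next question: which new bond is the short one at each saddle point? For the ortho pairing, C1-C6 at the transition state of the exo ortho path, 2.43 Å, is longer than C9-C4, 2.10 Å, and C9-C4 at the transition state of the endo ortho path, 2.14 Å, is shorter than C1-C6, 2.39 Å. For the meta pairing, C1-C4 at the transition state of the exo meta path, 2.16 Å, is shorter than C9-C6, 2.34 Å, and C1-C4 at the transition state of the endo meta path, 2.22 Å, is shorter than C9-C6, 2.26 Å. Do the two bonds of the endo meta path differ in progress as well? At the transition state of the endo meta path, C1-C4 and C9-C6 are about equally far along.

The products remain, one for each path. For `CC[C@H]1C=CC[C@@H](C)[C@@H]1C#N` the calculation has a reaction energy on the exo ortho path of -44.8 kcal/mol in electronic energy between the separate, relaxed molecules of the two sides at ωB97M-V/def2-TZVP//B3LYP-D3(BJ)/def2-SVP in the gas phase. Its endo partner `CC[C@H]1C=CC[C@H](C)[C@H]1C#N` comes with a reaction energy on the endo ortho path of -44.3 kcal/mol in electronic energy between the separate, relaxed molecules of the two sides at ωB97M-V/def2-TZVP//B3LYP-D3(BJ)/def2-SVP in the gas phase. Then `CC[C@@H]1C=CC[C@H](C#N)[C@H]1C` has a reaction energy on the endo meta path of -43.7 kcal/mol in electronic energy between the separate, relaxed molecules of the two sides at ωB97M-V/def2-TZVP//B3LYP-D3(BJ)/def2-SVP in the gas phase. And `CC[C@H]1C=CC[C@H](C#N)[C@H]1C` shows a reaction energy on the exo meta path of -43.2 kcal/mol in electronic energy between the separate, relaxed molecules of the two sides at ωB97M-V/def2-TZVP//B3LYP-D3(BJ)/def2-SVP in the gas phase.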